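`CCC(=O)[N-:2][N+:8](C)=[CH2:5].N#CC[C:6]#[CH:7]>>CCC(=O)[N:2]1[N:8](C)[CH2:5][C:6](CC#N)=[CH:7]1`

`CCC(=O)[N-:2][N+:8](C)=[CH2:5].FC(F)[C:6]#[CH:7]>>CCC(=O)[N:2]1[N:8](C)[CH2:5][C:6](C(F)F)=[CH:7]1`

As drawn, from left to right, either reaction is a 1,3-dipolar cycloaddition of an azomethine imine to an alkyne.

The cyanomethyl member and the difluoromethyl member differ at one spot: the group on C6 of the alkyne. In the cyanomethyl member that group is a methylene carrying a cyano group; in the difluoromethyl member it is a single carbon carrying one hydrogen and two fluorines. The azomethine imine is the same in both reactions. N2 carries the negative charge and a propanoyl group, N8 carries the positive charge and a methyl group, and N8 is double-bonded to the methylene carbon C5. The alkyne is terminal, with C7 as the end carbon carrying its hydrogen and C6 as the inner carbon. Both reactions make the same two new bonds: C5-C6 forms and N2-C7 forms. C5-N8 drops to a single bond, and C6-C7, a triple bond in the alkyne, is drawn as a double bond in the product. The varied group sits directly on C6, an atom that gains a bond. Each product is a neutral five-membered ring with two adjacent nitrogens, and its double bond carries the varied group at one end.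

The numbers compared are electronic energies at B3LYP-D3(BJ)/def2-SVP; which barrier is the lower is said only for gaps over 1.0 kcal/mol; both media use one set of geometries, optimised in the gas phase; the two barriers have the same kind of zero: the separated molecules. In the gas phase one finds a barrier of 6.8 kcal/mol for the cyanomethyl member and of 4.2 kcal/mol for the difluoromethyl member, a gap of 2.6 kcal/mol with the difluoromethyl member as the lower. In a conductor-like polarizable continuum model of toluene, the cyanomethyl member has a barrier of 8.8 kcal/mol and the difluoromethyl member one of 5.6 kcal/mol; between the two lies a gap of 3.2 kcal/mol, the difluoromethyl member being the lower. The cyanomethyl member's barrier moves by +2.0 kcal/mol from the gas phase to the conductor-like model of toluene, the difluoromethyl member's by +1.4 kcal/mol: the gap (the difluoromethyl member's barrier less the cyanomethyl member's) goes from -2.6 kcal/mol to -3.2 kcal/mol and so moves by 0.6 kcal/mol. With 150 pairs of 171 reactions of this class counted, barriers move by 1.8 kcal/mol in the median, gaps by 0.3 kcal/mol, each taken without its sign; in eight of ten pairs the gap moves by 0.7 kcal/mol at most; of the 104 pairs with a called gap in the gas phase the order is the same in the conductor-like model of toluene for 92, the other way round for none and too close to call for 12; this pair is among those counted. Where a further pair of the class comes in, the gap in the conductor-like model of toluene is estimated as the gap in the gas phase, plus or minus 0.7 kcal/mol in eight cases of ten; a barrier by itself moves by 1.8 kcal/mol in the median, at least twice as far as a gap (0.3 kcal/mol); the 0.7 kcal/mol comes from the spread of the gaps' moves and says nothing of the error of the continuum model. This pair's gap moves by 0.6 kcal/mol, within the allowance of 0.7 kcal/mol; the difluoromethyl member has the lower barrier in the gas phase and in the conductor-like model of toluene alike: the order holds.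

How often such an estimate holds was counted on some computed cases of the class; for further cases it may hold less often.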